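How high is the barrier for `CO[C:2]([CH:9]=[CH2:3])=[CH2:1].C[C:5](C=O)=[CH2:4]>>CO[C:2]1=[CH:9][CH2:3][C@:5](C)(C=O)[CH2:4][CH2:1]1`, and how much does that number depend on the level of theory?

Let us begin with the bonds. Two new bonds have to be made, C3-C5 and C1-C4, and they join the methylene ends C3 and C1 of the four-carbon chain to C5 and C4 of the second molecule. The existing bonds change as well. C2-C1 drops to a single bond, C3-C9 drops to a single bond and C5-C4 drops to a single bond, while C9-C2 rises to a double bond. C2 keeps its methoxy group, and C5 keeps its methyl and formyl groups. The product ring as drawn has six carbons: C1, C2, C9, C3, C5 and C4. As drawn, from left to right, this step is a Diels-Alder reaction.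

At the saddle point the reacting atoms form a ring of six atoms, and the shape is endo. That saddle point and the minima on both sides were optimised at B3LYP-D3(BJ)/def2-SVP, and every other level is a single point on those geometries. Your question now has two parts. What does going to another level do to the barrier? And how high is the barrier at each level? Unless something else is named, barriers are counted from the separated molecules and given in electronic energy, in the gas phase, at B3LYP-D3(BJ)/def2-SVP.

Start with the level that keeps the basis set of the geometry's own level and changes the functional. Going from B3LYP-D3(BJ)/def2-SVP to ωB97X-D/def2-SVP//B3LYP-D3(BJ)/def2-SVP, in electronic energy in the gas phase, raises the barrier, counted from the separated molecules, by 4.7 kcal/mol. Now keep that functional and change the basis set. Going from B3LYP-D3(BJ)/def2-SVP to ωB97X-D/6-311+G(d,p)//B3LYP-D3(BJ)/def2-SVP, in electronic energy in the gas phase, raises the barrier, counted from the separated molecules, by 7.0 kcal/mol. One level remains, with a functional and a basis set of its own. Going from B3LYP-D3(BJ)/def2-SVP to M06-2X/6-31G(d)//B3LYP-D3(BJ)/def2-SVP, in electronic energy in the gas phase, raises the barrier, counted from the separated molecules, by 3.9 kcal/mol.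

And the barriers themselves, level by level? The step has a 9.2 kcal/mol barrier in electronic energy above the separated molecules at B3LYP-D3(BJ)/def2-SVP in the gas phase. Next comes a 13.9 kcal/mol barrier in electronic energy above the separated molecules at ωB97X-D/def2-SVP//B3LYP-D3(BJ)/def2-SVP in the gas phase. Then stands a 16.2 kcal/mol barrier in electronic energy above the separated molecules at ωB97X-D/6-311+G(d,p)//B3LYP-D3(BJ)/def2-SVP in the gas phase. The remaining level gives a 13.1 kcal/mol barrier in electronic energy above the separated molecules at M06-2X/6-31G(d)//B3LYP-D3(BJ)/def2-SVP in the gas phase.

What about the two ends of the path, the starting molecules against the ring? We take the levels in the same order. The calculation finds a -41.7 kcal/mol reaction energy in electronic energy between the separate, relaxed molecules of the two sides at B3LYP-D3(BJ)/def2-SVP in the gas phase. Next comes a -49.7 kcal/mol reaction energy in electronic energy between the separate, relaxed molecules of the two sides at ωB97X-D/def2-SVP//B3LYP-D3(BJ)/def2-SVP in the gas phase. Then stands a -44.3 kcal/mol reaction energy in electronic energy between the separate, relaxed molecules of the two sides at ωB97X-D/6-311+G(d,p)//B3LYP-D3(BJ)/def2-SVP in the gas phase. The remaining level gives a -47.8 kcal/mol reaction energy in electronic energy between the separate, relaxed molecules of the two sides at M06-2X/6-31G(d)//B3LYP-D3(BJ)/def2-SVP in the gas phase.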